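The 3-fluorophenyl member: `C/[CH:8]=[CH:4]/[CH2:3][SiH2:1]c1cccc(F)c1>>C[C@@H:8]([CH:4]=[CH2:3])[SiH2:1]c1cccc(F)c1`. The 4-nitrophenyl member: `C/[CH:8]=[CH:4]/[CH2:3][SiH2:1]c1ccc([N+](=O)[O-])cc1>>C[C@H:8]([CH:4]=[CH2:3])[SiH2:1]c1ccc([N+](=O)[O-])cc1`. Read from left to right, both reactions drawn here are of one class: each is a 1,3-silyl shift of an allylsilane.

The silicon centre and the chain are the same in both reactions. Si1 carries two hydrogens, an aryl ring and a butenyl chain: Si1 is bonded to the methylene carbon C3, C3 is bonded to C4, C4 is double-bonded to C8, and C8 carries a methyl group. In both reactions a new bond Si1-C8 forms and Si1-C3 breaks. C3-C4 rises to a double bond and C4-C8 drops to a single bond. In the 3-fluorophenyl member the ring on Si1 bears a fluorine meta to the ring carbon bonded to silicon; in the 4-nitrophenyl member the ring bears a nitro group para to that carbon. That ring is the one thing changed, and it sits directly on Si1, the atom at which one bond forms and one breaks; the fluorine and the nitro group themselves stand further off, on the ring. Each product is a silane in which Si1 keeps its two hydrogens and its ring and is bonded to C8, and C8 carries a hydrogen, the methyl group and a vinyl group made up of C4 and C3.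

The kind of energy and the medium stay the same throughout: electronic energy, in the gas phase; the two barriers have one kind of zero: the reactant at its lowest located minimum; a gap is called only where it is larger than 1.0 kcal/mol; both levels are asked on one set of geometries, optimised at B3LYP-D3(BJ)/def2-SVP. At M06-2X/def2-TZVP the barrier is 48.1 kcal/mol for the 3-fluorophenyl member and 44.7 kcal/mol for the 4-nitrophenyl member: the 4-nitrophenyl member has the lower one, by 3.4 kcal/mol. The barriers at ωB97M-V/def2-TZVP are 49.2 kcal/mol for the 3-fluorophenyl member and 46.0 kcal/mol for the 4-nitrophenyl member, a gap of 3.2 kcal/mol with the 4-nitrophenyl member as the lower. The barriers move by +1.1 kcal/mol for the 3-fluorophenyl member and by +1.3 kcal/mol for the 4-nitrophenyl member between M06-2X/def2-TZVP and ωB97M-V/def2-TZVP; the gap, the 4-nitrophenyl member's barrier less the 3-fluorophenyl member's, goes from -3.4 kcal/mol to -3.2 kcal/mol: a move of 0.2 kcal/mol. Among 245 counted pairs that 186 reactions of the class form, barriers move by 1.4 kcal/mol in the median, gaps by 0.2 kcal/mol, each taken without its sign; in eight of ten pairs the gap moves by 0.6 kcal/mol at most; the order that is called at M06-2X/def2-TZVP, in 153 pairs, stands at ωB97M-V/def2-TZVP in 140, is turned round in none and is too close to call in 13; this pair is one of those counted. Should a further pair of this class come up, take the gap at M06-2X/def2-TZVP as the estimate of the gap at ωB97M-V/def2-TZVP, usually to within 0.6 kcal/mol; against a gap's 0.2 kcal/mol, a barrier's own median move is 1.4 kcal/mol: twice as much or more; the 0.6 kcal/mol comes from the spread of the gaps' moves and holds nothing of the error of either level. The gap of this pair moves by 0.2 kcal/mol, which lies within the 0.6 kcal/mol of eight in ten; the 4-nitrophenyl member has the lower barrier at M06-2X/def2-TZVP and at ωB97M-V/def2-TZVP alike: the order holds.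

How often such an estimate holds was counted on some computed cases of the class; for further cases it may hold less often.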